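How far have the two new ring bonds come by the time this pair of molecules reaches its transition state? The reaction as drawn is `N#C[C:2]([CH:5]=[CH2:9])=[CH2:4].COC[CH:3]=[S:6]>>COC[C@H:3]1[CH2:9][CH:5]=[C:2](C#N)[CH2:4][S:6]1`. As drawn, from left to right, this step is a hetero-Diels-Alder reaction of a diene with a thiocarbonyl compound. Partner A is `[CH2:9]=[CH:5][C:2](=[CH2:4])C#N`, which bears C2, C4, C5 and C9, and partner B is `COC[CH:3]=[S:6]`, which bears C3 and S6.

In partner A the cyano group stands on C2, which is joined to the methylene end C4 and to C5, and C5 carries the methylene end C9. In partner B a methoxymethyl group stands on C3, which is doubly bonded to S6. Two bonds form, C9-C3 and C4-S6, so a ring of six atoms closes. In the product C3-S6, C9-C5 and C2-C4 are drawn as single bonds, and C5-C2 is drawn as a double bond. Several questions are open. Does the path pass through any intermediate? What lengths and bond orders do the new bonds have at the saddle point? Does charge pass between the partners, and in which direction? How high is the climb, and where does it end?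

In the calculation, the path runs in one stage. The transition state is exo, with the methoxymethyl group as reference, and its reacting atoms form a ring of six atoms. The optimised structure has C9-C3 at 2.42 Å and C4-S6 at 2.42 Å at the transition state. The path ends with C9-C3 at 1.54 Å at the product end of the path and C4-S6 at 1.84 Å.

To put these distances in terms of bonding: by bond order is meant the Wiberg bond order in the IAO basis, by charge the IAO charge, at B3LYP-D3(BJ)/def2-SVP. The bond order of C4-S6 at the transition state, 0.38, is larger than that of C9-C3, 0.27. C9-C3 has made 26% of its change in bond order at the transition state, and C4-S6 has made 36% of its change in bond order. The three bonds drawn double in the reactants show a bond order of 1.57 for C3-S6, a bond order of 1.62 for C9-C5 and a bond order of 1.45 for C2-C4. The bond drawn single in partner A shows a bond order of 1.25 for C5-C2. On average the two forming bonds stand at 31% of their change in bond order, and this is an early transition state.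

Turning to the electrons, partner A has given up 0.05 e of charge at the transition state, and partner B has taken up 0.05 e of charge at the transition state.

The energies come next, and unless something else is named, an energy here is an electronic energy at ωB97M-V/def2-TZVP on geometries from B3LYP-D3(BJ)/def2-SVP in the gas phase and a barrier is counted from the separated molecules. For the climb to this saddle point, the calculation gives a 9.2 kcal/mol barrier in electronic energy above the separated molecules at ωB97M-V/def2-TZVP//B3LYP-D3(BJ)/def2-SVP in the gas phase. The step closes with a reaction energy of -47.4 kcal/mol in electronic energy between the separate, relaxed molecules of the two sides at ωB97M-V/def2-TZVP//B3LYP-D3(BJ)/def2-SVP in the gas phase.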